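What barrier does the step `O=[N+]([O-])c1cccc([C@:6]23[CH:1]=[CH:11][C@H:2]([CH:5]=[CH:9]2)[CH2:8][CH2:3]3)c1>>O=[N+]([O-])c1cccc(-[c:6]2[cH:1][cH:11][cH:2][cH:5][cH:9]2)c1.[CH2:8]=[CH2:3]` have to pass, and what does its transition state look like?

At first sight the forecaster thought that the saturated bridge would leave as ethylene and that the remaining six carbons of the bicyclic frame would become a benzene ring. The drawing gives the atoms for this. The two bridgeheads are C6 and C2. C6 is joined to C1, C9 and C3, and C2 is joined to C11, C5 and C8. Three bridges link them: C1-C11 and C5-C9, each drawn as a double bond, and the saturated C8-C3. C6 bears the nitrophenyl group, with the nitro group meta to the point of attachment, and C2 bears a hydrogen. As drawn, C6-C3 breaks, C2-C8 breaks, and C8-C3 rises to a double bond in the ethylene that leaves.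

The step drawn here, read from left to right, is a retro-Diels-Alder loss of an alkene from a bicyclooctadiene to an arene.

The forecaster reasoned that the aryl ring on C6 could delocalize the partial radical or cationic character at that bridgehead as its bond to the bridge loosened. It expected no such help at C2, with only a hydrogen on that carbon. The forecaster judged that a nitro group in the meta position would do little to this conjugation. From this the forecaster concluded that C6-C3 would be the longer of the two breaking bonds at the transition state and that C2-C8 would stay the shorter one. For the barrier, the forecaster reasoned that two strong carbon-carbon single bonds would have to stretch at once before the benzene ring paid anything back. It expected the aryl group on C6 to lower that cost somewhat. The forecaster thought that the new benzene ring would make the step strongly downhill, and it concluded that the transition state would be early.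

The first thing to look for is the saddle point itself. The calculation locates it with a single imaginary frequency of 578i cm-1. Along the path the bonds change in one stage. What does that motion do to the two breaking bonds? C6-C3 makes up 36% of the stretching of the two breaking bonds in the imaginary mode, while C2-C8 makes up 64% of the stretching of the two breaking bonds in the imaginary mode.

Next the lengths, bridgehead by bridgehead. The bond from C6 into the bridge runs from a C6-C3 distance of 1.59 Å at the reactant end of the path to a C6-C3 distance of 2.16 Å at the transition state. The forecast of 2.35 Å for C6-C3 was 0.19 Å too long. At C2, the matching bond to the bridge goes from a C2-C8 distance of 1.57 Å at the reactant end of the path to a C2-C8 distance of 2.02 Å at the transition state. The forecast of 2.15 Å for C2-C8 was 0.13 Å too long, which counts as a hit. C2-C8 at the transition state, 2.02 Å, is shorter than C6-C3, 2.16 Å.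

With the geometry in hand, the energies come next. For them, barriers are counted from the reactant at its lowest located minimum; unless something else is named they are given in electronic energy, in the gas phase, at ωB97M-V/def2-TZVP//B3LYP-D3(BJ)/def2-SVP. Over the whole step, the calculation arrives at a reaction energy of -1.4 kcal/mol in electronic energy between the separate, relaxed molecules of the two sides at ωB97M-V/def2-TZVP//B3LYP-D3(BJ)/def2-SVP in the gas phase. The climb to the saddle point comes out as a 34.1 kcal/mol barrier in electronic energy above the reactant at its lowest located minimum at ωB97M-V/def2-TZVP//B3LYP-D3(BJ)/def2-SVP in the gas phase. The blind forecast of 35.0 kcal/mol for the barrier in electronic energy above the reactant at its lowest located minimum at ωB97M-V/def2-TZVP//B3LYP-D3(BJ)/def2-SVP in the gas phase was 0.9 kcal/mol too high, which counts as a hit.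

How far have the bonds come at that point? For this question, by bond order is meant the Wiberg bond order in the IAO basis, by charge the IAO charge, at B3LYP-D3(BJ)/def2-SVP. In the optimised transition state the two breaking bonds stand as C6-C3 with a bond order of 0.44 at the transition state and C2-C8 with a bond order of 0.52. Around the bridgeheads the ring shows C6-C1 with a bond order of 1.17 and C11-C2 with a bond order of 1.18, and its two drawn double bonds show C1-C11 with a bond order of 1.69 and C5-C9 with a bond order of 1.69. The departing bridge has C8-C3 with a bond order of 1.40. For the breaking bonds, C6-C3 has covered 52% of the way to its product bond order, and C2-C8 has covered 45% of the way to its product bond order. On average the two breaking bonds stand at 49% of their change in bond order. The blind forecast that the transition state would be early does not hold: the transition state is central.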